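Notes on the bonds that get made and broken in `CC(=O)N(C)c1cc[c:8](-[c:4]2[n:6][o:1][c:9](=O)[o:5]2)cc1>>CC(=O)N(C)c1cc[c:8]([N:6]=[C:4]=[O:5])cc1.O=[C:9]=[O:1]`: C8-N6 forms, while C8-C4, N6-O1 and C9-O5 break. The step drawn here, read from left to right, is a loss of carbon dioxide from a dioxazolone to an isocyanate (the Lossen type).

Reading the left side atom by atom: the five-membered ring runs C4, N6, O1, C9, O5 and back to C4, and C9 also carries a carbonyl oxygen outside the ring. C4 holds the aryl ring through C8. The ring carbon opposite C8 carries the amide group, drawn alike on both sides. On the right side, C8 is bonded to N6, and the chain runs N6, C4, O5. So the aryl ring swaps C4 for N6 as its partner. C4-O5 rises to a double bond. O1-C9 rises to a double bond as well, and O1, C9 and the carbonyl oxygen on C9 leave as `O=C=O`, with `CC(=O)N(C)c1ccc(N=C=O)cc1` as the other product.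

Now for what the drawing cannot tell me. The saddle point and the minima on both sides were optimised at B3LYP-D3(BJ)/def2-SVP. The levels M06-2X/def2-TZVP and ωB97M-V/def2-TZVP are single points on those geometries. How high is this saddle point at each of the three levels? What does each move away from the geometry's own level do to the barrier? And what energy does the step as a whole come to at each level?

Convention for these notes: the level is B3LYP-D3(BJ)/def2-SVP in the gas phase and the energies are given in electronic energy, unless something else is named; a barrier is counted from the reactant at its lowest located minimum.

Shifts go down ahead of the barriers, one level at a time. Start with M06-2X/def2-TZVP. In electronic energy in the gas phase, the change from B3LYP-D3(BJ)/def2-SVP to M06-2X/def2-TZVP//B3LYP-D3(BJ)/def2-SVP raises the barrier, counted from the reactant at its lowest located minimum, by 7.7 kcal/mol. Now ωB97M-V/def2-TZVP. In electronic energy in the gas phase, the change from B3LYP-D3(BJ)/def2-SVP to ωB97M-V/def2-TZVP//B3LYP-D3(BJ)/def2-SVP raises the barrier, counted from the reactant at its lowest located minimum, by 3.3 kcal/mol.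

For the barriers themselves, keeping the structures of the saddle point and of the minima on both sides as B3LYP-D3(BJ)/def2-SVP gave them, the barrier in electronic energy above the reactant at its lowest located minimum in the gas phase is 42.6 kcal/mol at B3LYP-D3(BJ)/def2-SVP, 50.3 kcal/mol at M06-2X/def2-TZVP and 45.9 kcal/mol at ωB97M-V/def2-TZVP.

Last question: the two ends of the step, with the left side set against `CC(=O)N(C)c1ccc(N=C=O)cc1` and `O=C=O` as separate molecules. For this step the calculation gives a reaction energy in electronic energy between the separate, relaxed molecules of the two sides at B3LYP-D3(BJ)/def2-SVP in the gas phase that comes to -41.0 kcal/mol. Next comes a reaction energy in electronic energy between the separate, relaxed molecules of the two sides at M06-2X/def2-TZVP//B3LYP-D3(BJ)/def2-SVP in the gas phase that comes to -39.2 kcal/mol. Then comes a reaction energy in electronic energy between the separate, relaxed molecules of the two sides at ωB97M-V/def2-TZVP//B3LYP-D3(BJ)/def2-SVP in the gas phase that comes to -38.3 kcal/mol.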